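I start from the drawing, `C[S:2]Cc1c(F)c(F)c(F)c(F)c1F.C[CH:1](C)[Cl:9]>>C[S@@+:2](Cc1c(F)c(F)c(F)c(F)c1F)[CH:1](C)C.[Cl-:9]`, and I read off the groups around the reacting atoms. S2 carries a methyl group and a benzyl arm. The ring of that arm has six carbons, and five of them bear fluorine. C1 carries two methyl groups, one hydrogen and Cl9. Both molecules on the left are neutral. The right side shows a sulfonium cation and a free chloride anion. The S2-C1 bond forms and the C1-Cl9 bond breaks. I commit to that reading and move on.

The step drawn here, read from left to right, is a bimolecular alkylation of a sulfide by an alkyl halide to a sulfonium salt.

Next I take the forecaster's reasoning, before any number. The forecaster reasoned that the two methyl groups on C1 would make the attack harder. It reasoned that the methyl group and the benzyl arm on S2 would add to that. The forecaster thought that the five fluorines would hold the sulfur lone pair more tightly than in a plain dialkyl sulfide. It judged chloride an acceptable leaving group but no outstanding one. The forecaster expected a barrier above that of a simple methyl chloride alkylation. Then the end of the step. The forecaster reasoned that making two ions from neutral molecules would cost energy. It thought that the surrounding medium would pay back part of that cost. It expected the step to be endothermic.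

Now I need a number. The level is ωB97M-V/def2-TZVP//B3LYP-D3(BJ)/ma-def2-SVP (with p functions on hydrogen) in a conductor-like polarizable continuum model of acetonitrile and the energies are given in electronic energy, unless something else is named; a barrier is counted from the separated molecules; the geometries were optimised in that medium too. In the calculation I find a 24.1 kcal/mol barrier in electronic energy above the separated molecules at ωB97M-V/def2-TZVP//B3LYP-D3(BJ)/ma-def2-SVP (with p functions on hydrogen) in a conductor-like polarizable continuum model of acetonitrile. As to the height of this climb, the blind forecast of 30.0 kcal/mol for the barrier in electronic energy above the separated molecules at ωB97M-V/def2-TZVP//B3LYP-D3(BJ)/ma-def2-SVP (with p functions on hydrogen) in a conductor-like polarizable continuum model of acetonitrile lies 5.9 kcal/mol over the calculated value.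

That is one number for one saddle point. I go through the kinds of energy in order and keep each result. The opening correction is zero-point energy: going from electronic energy to electronic energy with zero-point energy at B3LYP-D3(BJ)/ma-def2-SVP (with p functions on hydrogen) in a conductor-like polarizable continuum model of acetonitrile moves the barrier, counted from the separated molecules, by 0.4 kcal/mol, which counts as about the same. I write down a 23.7 kcal/mol barrier in electronic energy with zero-point energy above the separated molecules at ωB97M-V/def2-TZVP//B3LYP-D3(BJ)/ma-def2-SVP (with p functions on hydrogen) in a conductor-like polarizable continuum model of acetonitrile. Enthalpy comes next, and going from electronic energy to enthalpy at B3LYP-D3(BJ)/ma-def2-SVP (with p functions on hydrogen) in a conductor-like polarizable continuum model of acetonitrile moves the barrier, counted from the separated molecules, by 0.2 kcal/mol, which counts as about the same. My note here is a 24.3 kcal/mol barrier in enthalpy above the separated molecules at ωB97M-V/def2-TZVP//B3LYP-D3(BJ)/ma-def2-SVP (with p functions on hydrogen) in a conductor-like polarizable continuum model of acetonitrile.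

Now free energy: going from electronic energy to free energy (harmonic, 1 atm) at B3LYP-D3(BJ)/ma-def2-SVP (with p functions on hydrogen) in a conductor-like polarizable continuum model of acetonitrile raises the barrier, counted from the separated molecules, by 10.9 kcal/mol. I record a 35.0 kcal/mol barrier in free energy (harmonic, 1 atm) above the separated molecules at ωB97M-V/def2-TZVP//B3LYP-D3(BJ)/ma-def2-SVP (with p functions on hydrogen) in a conductor-like polarizable continuum model of acetonitrile.

The low modes are the next item. The treatment after Grimme gives each vibration an entropy between that of a harmonic oscillator and that of a free rotor, closer to the rotor the softer the vibration, while zero-point energy and enthalpy stay harmonic. Going from electronic energy to free energy (low modes after Grimme, 1 atm) at B3LYP-D3(BJ)/ma-def2-SVP (with p functions on hydrogen) in a conductor-like polarizable continuum model of acetonitrile raises the barrier, counted from the separated molecules, by 12.4 kcal/mol. I take a 36.5 kcal/mol barrier in free energy (low modes after Grimme, 1 atm) above the separated molecules at ωB97M-V/def2-TZVP//B3LYP-D3(BJ)/ma-def2-SVP (with p functions on hydrogen) in a conductor-like polarizable continuum model of acetonitrile.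

The standard state remains. For the harmonic treatment I read a 33.1 kcal/mol barrier in free energy (harmonic, 1 M) above the separated molecules at ωB97M-V/def2-TZVP//B3LYP-D3(BJ)/ma-def2-SVP (with p functions on hydrogen) in a conductor-like polarizable continuum model of acetonitrile. For the treatment after Grimme I read a 34.6 kcal/mol barrier in free energy (low modes after Grimme, 1 M) above the separated molecules at ωB97M-V/def2-TZVP//B3LYP-D3(BJ)/ma-def2-SVP (with p functions on hydrogen) in a conductor-like polarizable continuum model of acetonitrile.

That finishes the barrier. I turn to where the step leads.

The path ends with a reaction energy in electronic energy between the minima at the two ends of the path at ωB97M-V/def2-TZVP//B3LYP-D3(BJ)/ma-def2-SVP (with p functions on hydrogen) in a conductor-like polarizable continuum model of acetonitrile that comes to 1.9 kcal/mol. The geometry level has a reaction energy in electronic energy between the minima at the two ends of the path at B3LYP-D3(BJ)/ma-def2-SVP (with p functions on hydrogen) in a conductor-like polarizable continuum model of acetonitrile that comes to -0.9 kcal/mol. The two sides show a reaction energy in electronic energy between the separate, relaxed molecules of the two sides at ωB97M-V/def2-TZVP//B3LYP-D3(BJ)/ma-def2-SVP (with p functions on hydrogen) in a conductor-like polarizable continuum model of acetonitrile that comes to 5.0 kcal/mol. The blind forecast of 10.0 kcal/mol for the reaction energy in electronic energy between the separate, relaxed molecules of the two sides at ωB97M-V/def2-TZVP//B3LYP-D3(BJ)/ma-def2-SVP (with p functions on hydrogen) in a conductor-like polarizable continuum model of acetonitrile lies 5.0 kcal/mol over the calculated value.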